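One bond has to be made and one has to be broken in the reaction `COCC[S:4][O:6][CH2:1][C:8]#[CH:9]>>COCC[S@@:4]([CH:9]=[C:8]=[CH2:1])=[O:6]`. C9-S4 forms. C1-O6 breaks. As drawn, from left to right, this step is a [2,3]-sigmatropic rearrangement of a propargylic sulfenate to an allenyl sulfoxide. One molecule takes part, and reactant and product are isomers. The reactant `[CH:9]#[C:8][CH2:1][O:6][S:4]CCOC` is an open chain with no ring. S4 has two neighbours: O6 and a carbon of a two-carbon chain whose far end bears a methoxy group. That chain is attached to S4 on both sides of the arrow, and none of its bonds changes. O6 links S4 to C1, a methylene carbon, and C1 is joined to C8, one end of a carbon-carbon triple bond. The other end of that triple bond is C9, which bears one hydrogen. The reacting atoms lie in a row of five, S4, O6, C1, C8 and C9, with S4 and C9 at its two ends and four bonds between them. At the saddle point those reacting atoms form a ring of five atoms. Three other bonds change order in the same step. O6-S4 rises to a double bond, C8-C1 rises to a double bond, and C9-C8 goes from the triple bond of the reactant to a double bond. In the product `[CH2:1]=[C:8]=[CH:9][S@@:4](=[O:6])CCOC`, S4 bears the chain carbon, C9 and a doubly bonded O6, and the drawing gives S4 a defined configuration. C8 stands between two double bonds, with C9 at one end, still bearing one hydrogen, and C1 at the other, a methylene end that now bears no oxygen. Barriers from the reactant at its lowest located minimum, in electronic energy, in the gas phase, on geometries optimised at B3LYP-D3(BJ)/def2-SVP. Between B3LYP-D3(BJ)/def2-SVP and ωB97M-V/def2-TZVP this step's barrier moves by +1.7 kcal/mol: from 22.8 kcal/mol to 24.5 kcal/mol. That move has a median of +1.7 kcal/mol in its class (42 steps computed alike) and runs from +0.2 kcal/mol to +3.6 kcal/mol in eight of ten: this step lies inside that span. The barrier at B3LYP-D3(BJ)/def2-SVP with the class's median added came within 1.9 kcal/mol of the barrier at ωB97M-V/def2-TZVP in eight of ten or more of these steps: allow for as much on a next step of the class. On this step itself 22.8 kcal/mol with the median added gives 24.5 kcal/mol, 0.0 kcal/mol from the 24.5 kcal/mol at ωB97M-V/def2-TZVP: within that allowance; with nothing added the two barriers lie 1.7 kcal/mol apart; this step is itself among the 42 steps counted.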